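Two bonds have to be made in `C/[CH:2]=[N+:3](/C)[O-:7].FC(F)(F)[C:8](C(F)(F)F)=[O:9]>>C[C@@H:2]1[N:3](C)[O:7][C:8](C(F)(F)F)(C(F)(F)F)[O:9]1`: C2-O9 and O7-C8. As drawn, no bond has to be cut outright, but two double bonds give way: C2-N3 drops to a single bond, and O9-C8 drops to a single bond. As drawn, from left to right, this step is a 1,3-dipolar cycloaddition of a nitrone to a carbonyl group.

Read the left-hand partner atom by atom. C2 carries a methyl group and one hydrogen and is double-bonded to N3. N3 carries a methyl group, a formal positive charge and O7, and O7 has the formal negative charge. The right-hand partner is a ketone: C8 holds two trifluoromethyl groups and is double-bonded to O9. So the reacting ends are C2 and O7 on one side, C8 and O9 on the other. In the drawn product, O7 and O9 are both bonded to C8, N3 stands between C2 and O7, and C2 is bonded to O9. The product is a five-membered ring. N3 keeps its methyl group and has lost its formal charge, C2 keeps its methyl group and its hydrogen, and C8 keeps both trifluoromethyl groups.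

Two things are open for anyone planning this step: where the top of the climb lies, and how high it is.

Throughout, energies are given in electronic energy at B3LYP-D3(BJ)/def2-SVP in the gas phase, unless something else is named, and a barrier is counted from the complex of the two partners. For the bond figures, charges are IAO charges and bond orders are Wiberg bond orders in the IAO basis. Along the path the bonds change in one stage.

The two bonds to watch along the way are O7-C8 and C2-O9. At 3% of the stretch of the path in which the bonds change the electronic energy at B3LYP-D3(BJ)/def2-SVP in the gas phase is 1.7 kcal/mol above the complex of the two partners, with C2-O9 at 2.65 Å (bond order 0.05), O7-C8 at 2.07 Å (0.24).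

Where does the transition state lie? The transition state comes at 59% of the stretch of the path in which the bonds change. How far have the bond changes come at that point? Judged by how far the bond changes have come at the transition state, 45% on average (under 40% early, over 60% late), the transition state is central; the per cent of the stretch says where it lies on the way, which is another measure.

How high is the top of the climb? The calculation gives a barrier in electronic energy above the complex of the two partners at B3LYP-D3(BJ)/def2-SVP in the gas phase that comes to 9.7 kcal/mol. Beside it stands a barrier in electronic energy above the complex of the two partners at ωB97M-V/def2-TZVP//B3LYP-D3(BJ)/def2-SVP in the gas phase that comes to 7.1 kcal/mol.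

Now turn back to C2-O9 and O7-C8. At 74% of the stretch of the path in which the bonds change the electronic energy at B3LYP-D3(BJ)/def2-SVP in the gas phase is 7.6 kcal/mol above the complex of the two partners, with C2-O9 at 1.86 Å (bond order 0.51), O7-C8 at 1.57 Å (0.76). At 74% of that stretch the path is not yet at its end: the energy there lies 15.2 kcal/mol above the minimum at the product end of the path. The whole step comes out with a reaction energy of -7.6 kcal/mol in electronic energy between the minima at the two ends of the path at B3LYP-D3(BJ)/def2-SVP in the gas phase.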